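`F/[CH:7]=[CH:6]/[CH:8]=[CH2:3].CC(=O)/[CH:5]=[CH:2]/Cl`

Two bonds have to be made in this series, C3-C2 and C7-C5, and no bond has to be broken outright. Of the bonds already present, C3-C8 drops to a single bond, C6-C7 drops to a single bond, C2-C5 drops to a single bond, and C8-C6 rises to a double bond. The fluoro member displays the labelling: `F/[CH:7]=[CH:6]/[CH:8]=[CH2:3].CC(=O)/[CH:5]=[CH:2]/Cl>>CC(=O)[C@H:5]1[C@H:7](F)[CH:6]=[CH:8][CH2:3][C@@H:2]1Cl`. The four-carbon chain C7, C6, C8, C3 of the diene `F/[CH:7]=[CH:6]/[CH:8]=[CH2:3]` meets the carbons C5 and C2 of `CC(=O)/[CH:5]=[CH:2]/Cl`, where C5 carries the acetyl group and C2 carries the chlorine. Both ends of the chain become tied to those two carbons, and a six-membered ring closes, as in `CC(=O)[C@H:5]1[C@H:7](F)[CH:6]=[CH:8][CH2:3][C@@H:2]1Cl`. That ring keeps one double bond, between C6 and C8. In all five members the reacting atoms form a ring of six atoms at the transition state.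

The partner `CC(=O)/[CH:5]=[CH:2]/Cl` stays the same from member to member. The one thing that varies is the group on C7, a terminal carbon of the diene. C3, the other terminal carbon, carries hydrogens alone. The varied group therefore sits directly on an atom of the new bond C7-C5, and C3-C2 has the varied group on neither of its atoms. C7-C5 joins two carbons that each bear a group, whereas C3-C2 joins a carbon bearing chlorine to a methylene carbon. In the product, the acetyl group on C5 and the group on C7 stand on adjacent ring carbons, and C7 is also bonded to C6, one end of the remaining double bond.

As drawn, the members fall into two groups. The fluoro diene `[CH2:3]=[CH:8]/[CH:6]=[CH:7]/F`, the chloro diene `[CH2:3]=[CH:8]/[CH:6]=[CH:7]/Cl` and the bromo diene `[CH2:3]=[CH:8]/[CH:6]=[CH:7]/Br` place a single halogen atom on C7. The cyano diene `[CH2:3]=[CH:8]/[CH:6]=[CH:7]/C#N` and the trifluoromethyl diene `[CH2:3]=[CH:8]/[CH:6]=[CH:7]/C(F)(F)F` attach through a carbon atom, triple-bonded to nitrogen in the one and bonded to three fluorine atoms in the other. In the chloro member, the product bears chlorine on both C7 and C2, two ring carbons separated by C5.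

Three questions stay open. How high is the barrier for each group on C7? Which other quantity changes from member to member along with it? And what happens at the transition state itself in each member?

The barriers are the place to begin. Unless something else is named, an energy here is an electronic energy at ωB97M-V/def2-TZVP on geometries from B3LYP-D3(BJ)/def2-SVP in the gas phase, and a barrier is counted from the separated molecules. The members are compared by their exo transition states, and the endo ones are left out. In rising order of the barrier in electronic energy above the separated molecules at ωB97M-V/def2-TZVP//B3LYP-D3(BJ)/def2-SVP in the gas phase: the fluoro member, 16.7 kcal/mol, and the chloro member, 17.1 kcal/mol, and the bromo member, 17.2 kcal/mol, and the cyano member, 17.4 kcal/mol, about the same; the trifluoromethyl member, 18.8 kcal/mol. The five values span a range of 2.1 kcal/mol between the lowest and the highest value of the barrier in electronic energy above the separated molecules at ωB97M-V/def2-TZVP//B3LYP-D3(BJ)/def2-SVP in the gas phase in the series.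

Every member exchanges three drawn double bonds among the reacting atoms for one double bond and two new single bonds. Does the reaction energy change from member to member along with the barrier? In rising order of the reaction energy in electronic energy between the separate, relaxed molecules of the two sides at ωB97M-V/def2-TZVP//B3LYP-D3(BJ)/def2-SVP in the gas phase: the bromo member, -50.1 kcal/mol, and the trifluoromethyl member, -49.8 kcal/mol, and the fluoro member, -49.4 kcal/mol, and the chloro member, -49.3 kcal/mol, about the same; the cyano member, -45.2 kcal/mol.

The transition state comes next, and with it the bond orders. The bond orders are of Wiberg's kind, in the IAO basis, at B3LYP-D3(BJ)/def2-SVP. How far have the two new bonds come at that point? For the series as a whole, the transition state is early in all five members. The two forming bonds can now be taken member by member. The two forming bonds have made 34% of their change in bond order on average at the transition state of the fluoro member, and the two forming bonds have made 35% of their change in bond order on average at the transition state of the chloro member. The two forming bonds have made 36% of their change in bond order on average at the transition state of the bromo member, and the two forming bonds have made 36% of their change in bond order on average at the transition state of the cyano member. The two forming bonds have made 36% of their change in bond order on average at the transition state of the trifluoromethyl member.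

Each new bond can also be taken on its own, beginning with the three members that have a halogen atom on C7. C3-C2 stands at 42% of its change in bond order at the transition state of the fluoro member, while C7-C5 stands at 26% of its change in bond order. At the transition state of the fluoro member, C7-C5 is less advanced than C3-C2. C3-C2 stands at 44% of its change in bond order at the transition state of the chloro member, while C7-C5 stands at 26% of its change in bond order. At the transition state of the chloro member, C7-C5 is less advanced than C3-C2. C3-C2 stands at 45% of its change in bond order at the transition state of the bromo member, while C7-C5 stands at 27% of its change in bond order. At the transition state of the bromo member, C3-C2 is further along than C7-C5.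

The two members that attach through carbon remain. C3-C2 stands at 45% of its change in bond order at the transition state of the cyano member, while C7-C5 stands at 27% of its change in bond order. At the transition state of the cyano member, C3-C2 is further along than C7-C5. C3-C2 stands at 43% of its change in bond order at the transition state of the trifluoromethyl member, while C7-C5 stands at 29% of its change in bond order.

How evenly do the two new bonds change across the group on C7? The halogen series shows a synchronicity of 0.75 at the transition state of the fluoro member, a synchronicity of 0.75 at the transition state of the chloro member and a synchronicity of 0.75 at the transition state of the bromo member. The two groups attached through carbon show a synchronicity of 0.76 at the transition state of the cyano member and a synchronicity of 0.80 at the transition state of the trifluoromethyl member.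

One length remains to be asked about, that of the new bond whose atom C7 bears the varied group. The optimised halogen structures have a C7-C5 distance of 2.45 Å at the transition state of the fluoro member, a C7-C5 distance of 2.46 Å at the transition state of the chloro member and a C7-C5 distance of 2.47 Å at the transition state of the bromo member. The optimised structures with carbon on C7 have a C7-C5 distance of 2.45 Å at the transition state of the cyano member and a C7-C5 distance of 2.43 Å at the transition state of the trifluoromethyl member.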